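How high is the barrier to turning this amide? Turn to the drawing: `c1cc(-c2n[nH][c:6]([C:3]([NH:4][c:7]3[n:5]cc(-c4ccc(cc4)OC)n3C)=[O:1])c2)ncc1`. The carbonyl carbon C3 carries a pyrazole ring through C6, and that ring also bears a pyridine ring. On the other side of C3 stands N4, which holds H4 and joins C7 of an imidazole ring, whose ring atoms include N5 and a nitrogen with a methyl group; a methoxyphenyl ring sits farther along. The moving part is C3-N4. No bond forms or breaks: this is a rotation around the bond from carbon to nitrogen of an N-aryl amide. Keep O1 in view, with H4 and C7 on N4 beside it. Behind both geometries and energies stands the neural network potential OrbMol v2.

A forecaster was given the drawing, the type of step and a note on the start, and no number. It read the start as the cis form, with H4 beside O1 and the imidazole toward the pyrazole, an arrangement normally somewhat above the usual one, which here was the end. It saw a compensation in the start, where N5 could accept a hydrogen bond from the hydrogen on the pyrazole ring nitrogen, closing a ring with nothing in the gas phase to compete. The end form gained little, it reasoned, for O1 had to sit against the methyl group on the imidazole, twisting that ring, and its only new contact was a weak one from the same pyrazole hydrogen to O1. Weighing the usual penalty against the lost hydrogen bond, it judged the start slightly the more stable. At the saddle the nitrogen lone pair left the carbonyl and the hydrogen bond broke; the electron-poor acyl side supported the amide link, yet the imidazole competed for that lone pair, which trimmed the intrinsic barrier, while the hydrogen bond of the start added to the climb. It also pictured C3-N4 stretching as the nitrogen pyramidalised and lost its partial double bond.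

Now the calculation. Gas-phase electronic energy is meant, measured from the first minimum. It gives an 18.6 kcal/mol barrier, with 16.8 kcal/mol for the reverse step. The barrier is that of a single starting conformer. The guess for the barrier, 17.0 kcal/mol, proved 1.6 kcal/mol too low. The end lies 1.8 kcal/mol above the start. The guess for end minus start, 2.0 kcal/mol, was 0.2 kcal/mol too high.

Next, follow the atoms. At the saddle point C3-N4 measures 1.45 Å; it is 1.37 Å in the form it leaves and 1.37 Å in the form it reaches. For the axis at the saddle point the guess came to 1.44 Å, 0.01 Å too short. H4 and C7 trade places: H4 is on the side of O1 in the form it leaves, C7 in the form it reaches. At the transition state both groups on N4 lean toward O1, one on each face of the carbonyl plane. In the form it leaves the dihedral angle O1-C3-N4-H4 is about -10°, at the saddle point 72°, in the form it reaches about -165°. The torsion angle O1-C3-N4-C7 runs from about -175° through -59° at the saddle to about -10°. The sum of the three bond angles at N4 moves from 358° through about 340° at the saddle point to 355°. At the transition state C3-O1 comes to 1.20 Å; it is 1.22 Å in the form it leaves and 1.22 Å in the form it reaches. In the form it leaves C3-C6 is 1.48 Å, at the saddle point 1.46 Å, in the form it reaches 1.48 Å. The twist about C7-N4 (zero when flat) is about 80° in the form it leaves, about 40° in the transition state and about 60° in the form it reaches. A turn about C7-N4 comes with the motion. OrbMol v2 mimics ωB97M-V/def2-TZVPD. Keep one limit in mind. Just one of the two ways over the top was followed.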